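Let us put on the board what the forecaster could see: the structures, the list of bonds that change, and the four-membered ring of the transition state. It could see none of the numbers. The reactant is `C/[CH:7]=[C:5](/C)[C:2](=[O:9])[NH:1]N` and the product is `C[C@@H:7]([C:5](C)=[C:2]=[O:9])[NH:1]N`. The nitrogen N1 carries the terminal amino group along with it. N1-C2 breaks and N1-C7 forms. In the drawing C5-C7 drops to a single bond and C2-C5 rises to a double bond, so the carbonyl end becomes a cumulated unit running through C5, C2 and O9. The ring of reacting atoms is N1, C2, C5 and C7. No hydrogen moves and no second molecule takes part.

Now the reasoning from the structures alone. The forecaster reasoned that a shift of nitrogen across three carbons through so small a ring should be orbitally unfavourable, and it reasoned that the barrier would therefore lie above that of an ordinary addition or elimination. The forecaster judged that the product should be less stable than the conjugated starting material, so it expected an energetically uphill step. The forecaster concluded that an uphill step through a four-centre geometry would have a late transition state. It reasoned that the old bond from nitrogen to the carbonyl carbon should be mostly gone and that the new bond should be substantially built before the cumulated unit could appear. The forecaster thought that the methyl groups near the new bond would lengthen it slightly. The two nitrogen-carbon distances were expected to be close to each other, with the breaking bond expected to be the longer one.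

We turn to the calculation, geometry ahead of energy. At the saddle point we find 2.01 Å for N1-C7 and 1.53 Å for N1-C2 at the transition state. For reference, the calculation gives N1-C2 at 1.38 Å at the reactant end of the path, and for the new bond N1-C7 at 1.46 Å at the product end of the path. A word on conventions for what comes next: charges are IAO charges and bond orders are Wiberg bond orders in the IAO basis, at B3LYP-D3(BJ)/def2-SVP. In those terms N1-C7 has covered 46% of the way to its product bond order at the transition state, and N1-C2 has covered 30% of the way to its product bond order. On average, the two forming and breaking bonds have made 38% of their change in bond order on average. The carbon skeleton shows C5-C7 with a bond order of 1.26 and C2-C5 with a bond order of 1.33. The motion over the top belongs to a single imaginary frequency of 612i cm-1, and of the stretching of the two forming and breaking bonds in the imaginary mode, N1-C7 makes up 96%. As for the shape of the profile, the path has a single stage.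

Now we need energies, and here is their convention: the level is ωB97M-V/def2-TZVP//B3LYP-D3(BJ)/def2-SVP in the gas phase and the energies are given in electronic energy, unless something else is named; a barrier is counted from the minimum at the reactant end of the path. The calculation gives a barrier of 60.4 kcal/mol in electronic energy above the minimum at the reactant end of the path at ωB97M-V/def2-TZVP//B3LYP-D3(BJ)/def2-SVP in the gas phase. Across the whole step it gives a reaction energy of 20.1 kcal/mol in electronic energy between the minima at the two ends of the path at ωB97M-V/def2-TZVP//B3LYP-D3(BJ)/def2-SVP in the gas phase.

That leaves us to go down the board item by item. On the height of the barrier: the blind forecast of 52.0 kcal/mol for the barrier in electronic energy above the minimum at the reactant end of the path at ωB97M-V/def2-TZVP//B3LYP-D3(BJ)/def2-SVP in the gas phase came out 8.4 kcal/mol too low. On the position of the saddle point along the path: the blind forecast that the transition state would be late does not hold: this is an early transition state. On the forming bond: the blind forecast of 1.95 Å for N1-C7 at the transition state came out 0.06 Å too short, which counts as a hit. On the breaking bond: the forecast of 2.05 Å for N1-C2 came out 0.52 Å too long.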